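What sits on the reacting atoms, before any energy enters? The reaction as drawn is `CC(C)(C)O[C:2]1=[C:5](Cl)[CH2:1][S:9](=O)(=O)[CH2:8]1>>CC(C)(C)O[C:2]([C:5](Cl)=[CH2:1])=[CH2:8].O=[S:9]=O`. On the left stands a five-membered ring of C2, C5, C1, S9 and C8. A tert-butoxy group sits on C2 and a chlorine atom on C5, and these two carbons share the ring's double bond. C1 and C8 are methylene carbons, one on each side of S9, and S9 carries two oxygen atoms.

What has to change to reach the right-hand side? Two bonds break, C1-S9 and C8-S9, and S9 leaves with both its oxygen atoms. C1-C5 rises to a double bond, C2-C8 rises to a double bond, and C5-C2 drops to a single bond. The tert-butoxy group stays on C2 and the chlorine atom stays on C5.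

The step drawn here, read from left to right, is a cheletropic loss of sulfur dioxide from a 3-sulfolene to a diene.

So much the drawing tells. It gives no height for the barrier, and that is what a sceptic has to ask about next. How high is the saddle point above the reactant? And a barrier is always a barrier at some level, so how far does the number differ from one level to another? The saddle point and the minima on both sides were optimised at B3LYP-D3(BJ)/def2-SVP, and every other level here is a single point on those structures. The level is B3LYP-D3(BJ)/def2-SVP in the gas phase and the energies are given in electronic energy, unless something else is named; a barrier is counted from the reactant at its lowest located minimum.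

The names of the levels suggest an order: the level that shares its functional's name with the geometry's own, then the two that share another functional's name and differ in basis set. To begin, going from B3LYP-D3(BJ)/def2-SVP to B3LYP/6-31G(d)//B3LYP-D3(BJ)/def2-SVP, in electronic energy in the gas phase, raises the barrier, counted from the reactant at its lowest located minimum, by 1.2 kcal/mol (this shift includes the effect of dropping the dispersion correction). Next, going from B3LYP-D3(BJ)/def2-SVP to ωB97X-D/6-311+G(d,p)//B3LYP-D3(BJ)/def2-SVP, in electronic energy in the gas phase, raises the barrier, counted from the reactant at its lowest located minimum, by 8.8 kcal/mol. With the remaining basis set, going from B3LYP-D3(BJ)/def2-SVP to ωB97X-D/def2-TZVP//B3LYP-D3(BJ)/def2-SVP, in electronic energy in the gas phase, raises the barrier, counted from the reactant at its lowest located minimum, by 13.3 kcal/mol.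

A shift alone leaves open where the barrier stands at each level. In the calculation, the barrier in electronic energy above the reactant at its lowest located minimum in the gas phase, always with the saddle point and the minima on both sides as optimised at B3LYP-D3(BJ)/def2-SVP, comes to 21.2 kcal/mol at B3LYP-D3(BJ)/def2-SVP, 22.4 kcal/mol at B3LYP/6-31G(d), 30.0 kcal/mol at ωB97X-D/6-311+G(d,p) and 34.5 kcal/mol at ωB97X-D/def2-TZVP.

One more question remains, on the two sides of the step. What separates the relaxed ring from the relaxed diene and sulfur dioxide, level by level, in the same order? The calculation arrives at a reaction energy in electronic energy between the separate, relaxed molecules of the two sides at B3LYP-D3(BJ)/def2-SVP in the gas phase that comes to 7.8 kcal/mol. Next stands a reaction energy in electronic energy between the separate, relaxed molecules of the two sides at B3LYP/6-31G(d)//B3LYP-D3(BJ)/def2-SVP in the gas phase that comes to 3.7 kcal/mol. Then comes a reaction energy in electronic energy between the separate, relaxed molecules of the two sides at ωB97X-D/6-311+G(d,p)//B3LYP-D3(BJ)/def2-SVP in the gas phase that comes to 11.2 kcal/mol. The list closes with a reaction energy in electronic energy between the separate, relaxed molecules of the two sides at ωB97X-D/def2-TZVP//B3LYP-D3(BJ)/def2-SVP in the gas phase that comes to 16.7 kcal/mol.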